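`O=[C:9]=[CH:2]Cl.CC(C(C)C)=[C:6]=[O:3]`

Notes to self on this step, reading the atoms before anything else. C2 carries one hydrogen and one chlorine, and it is double-bonded to C9. C9 is the central carbon of that ketene and holds a terminal oxygen. In the other ketene, C6 is the central carbon: it is double-bonded to O3 on one side and, on the other, to a carbon bearing a methyl group and an isopropyl group. So C2 and C9 lie in one molecule, and C6 and O3 lie in the other.

The reaction as drawn is `O=[C:9]=[CH:2]Cl.CC(C(C)C)=[C:6]=[O:3]>>C/C(C(C)C)=[C:6]1\[C@H:2](Cl)[C:9](=O)[O:3]1`.

The step drawn here, read from left to right, is a [2+2] cycloaddition of two ketenes to a 4-alkylidene beta-lactone (the diketene type).

Now compare the two sides of the arrow. The product holds a four-membered ring, and each ketene supplies two neighbouring ring atoms. Two bonds form, C2-C6 and C9-O3. C2-C9 drops to a single bond, and C6-O3 drops to a single bond as well. O3 is now the ring oxygen, sitting between C6 and C9. C9 keeps its terminal oxygen. C2 keeps its chlorine and its hydrogen and is a stereocentre as drawn. The double bond from C6 to the carbon with the methyl and isopropyl groups stays in place, now outside the ring.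

Next, what the forecaster made of these structures alone. The forecaster reasoned that the chlorine would make C9 strongly electrophilic. It reasoned that the two alkyl groups would raise the nucleophilicity of the pi system at C6. The forecaster expected C2-C6 to form first, and it expected C9-O3 to close only afterward. The forecaster thought the transition state would come early on the path. The forecaster expected the chlorine to lower the barrier, and it guessed a height for that barrier. The forecaster concluded that so large a gap between the two bonds would give a path in two stages.

That leaves four things to check: height, position, sequence and shape.

One convention before any energy: what follows is electronic energy at B3LYP-D3(BJ)/def2-SVP in the gas phase wherever nothing else is named, with each barrier counted from the complex of the two partners. And one for the bonds: charges are IAO charges and bond orders are Wiberg bond orders in the IAO basis.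

How far along does the saddle point come? The transition state comes at 32% of the stretch of the path in which the bonds change. The two new contacts are the thing to look at in the molecule there: at 32% of the stretch of the path in which the bonds change the electronic energy at B3LYP-D3(BJ)/def2-SVP in the gas phase is 23.0 kcal/mol above the complex of the two partners, with C2-C6 at 2.03 Å (bond order 0.38), C9-O3 at 2.08 Å (0.23).

How high is the pass? The climb comes out as a barrier in electronic energy above the complex of the two partners at B3LYP-D3(BJ)/def2-SVP in the gas phase that comes to 23.0 kcal/mol. Beside it the calculation also has a barrier in electronic energy above the complex of the two partners at ωB97M-V/def2-TZVP//B3LYP-D3(BJ)/def2-SVP in the gas phase that comes to 23.5 kcal/mol.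

On the height of the pass, the blind forecast of 22.0 kcal/mol for the barrier in electronic energy above the complex of the two partners at B3LYP-D3(BJ)/def2-SVP in the gas phase lies 1.0 kcal/mol under the calculated value and counts as a hit. The blind forecast that the transition state would be early holds: judged by how far the bond changes have come, the transition state is early.

Do the two new bonds change in step, or one after the other? At the transition state, C2-C6 is further along than C9-O3. Over the whole stretch, C2-C6 is half changed at 38% of the stretch of the path in which the bonds change, and C9-O3 is half changed at 53% of that stretch. Regarding the sequence, the blind forecast that C2-C6 would change before C9-O3 along the path has the numbers leaning in its favour: they put C2-C6 ahead, though not by enough on every measure for a firm call.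

And what about the shape of the whole path? The forecast that the path would run in two stages does not hold: along the path the bonds change in one stage.

The next place to look is the far end of the stretch, at the same two contacts and the ring they belong to. At 99% of the stretch of the path in which the bonds change the electronic energy at B3LYP-D3(BJ)/def2-SVP in the gas phase is 16.2 kcal/mol below the complex of the two partners, with C2-C6 at 1.54 Å (bond order 0.96), C9-O3 at 1.40 Å (0.95). The point at 99% of that stretch is not the path's end: its energy stands 14.5 kcal/mol above the minimum at the product end of the path. The calculation puts the whole step at a reaction energy in electronic energy between the minima at the two ends of the path at B3LYP-D3(BJ)/def2-SVP in the gas phase that comes to -30.7 kcal/mol.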